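`C[C:1](=O)[CH:9](C)C.[H]/N=[CH:7]\N`

Four atoms make up the ring at the saddle point of this step, C1, C9, H7 and C7, and they belong to the reaction `C[C:1](=O)[CH:9](C)C.[H]/N=[CH:7]\N>>C[CH2:9]C.[H]/N=[C:7](\N)[C:1](C)=O`. What changes in this step is this: a carbon-carbon bond forms, a carbon-hydrogen bond forms, a carbon-carbon bond breaks and a carbon-hydrogen bond breaks; the class of this step holds steps that start from two molecules, taken from a public data set and computed anew, that share one pattern of such changes with it. For the class it counts which bonds change and which of them share an atom, nothing else in the molecules; no member has more than 10 non-hydrogen atoms. The ketone `C[C:1](=O)[CH:9](C)C` has six non-hydrogen atoms. Its carbonyl carbon, C1, carries a double-bonded oxygen, a methyl group and C9. C9 carries two methyl groups and one hydrogen of its own, besides its bond to C1. The other molecule, `[H]/N=[CH:7]\N`, is formamidine, with three non-hydrogen atoms. Its one carbon, C7, carries H7, a double bond to an imine nitrogen that has a hydrogen of its own, and a single bond to an amino nitrogen. Each molecule gives up one bond. In the ketone, C9-C1 breaks, and in formamidine, C7-H7 breaks. C1-C7 forms between the carbonyl carbon and the formamidine carbon, and C9-H7 forms between the ketone's former branch carbon and the hydrogen from formamidine. One product is propane, `C[CH2:9]C`, where C9 is now the middle carbon, a methylene group bearing the former H7 and its own hydrogen between two methyl groups. The other product, `[H]/N=[C:7](\N)[C:1](C)=O`, has the new C1-C7 bond, and C7 now bears the acetyl group through C1 where H7 stood.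

In this class two molecules meet at the saddle point; level, geometries and harmonic frequencies: B3LYP-D3(BJ)/def2-SVP; ideal gases, 298.15 K, 1 atm each; barriers count from the separated molecules. To the electronic barrier are added the changes in zero-point energy and thermal enthalpy and the entropy term, which is minus the temperature times the change in entropy. This step's barrier is 71.2 kcal/mol in electronic energy and 82.2 kcal/mol in free energy: a correction of +11.0 kcal/mol. The entropy term alone comes to +13.1 kcal/mol: at the saddle point two molecules move as one unit, and free motion has turned into vibration. The class is counted over 85 steps: their median correction is +9.8 kcal/mol, and four in five of them fall between +8.4 kcal/mol and +11.1 kcal/mol; the step told here lies inside that range. To estimate a further step of this class, add 9.8 kcal/mol to its electronic barrier and expect to be within 1.4 kcal/mol, as for at least four in five counted steps. Here: 81.0 kcal/mol by the sum, 82.2 kcal/mol by the calculation: 1.2 kcal/mol apart, inside the margin.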